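Made and broken in `C=[CH:3]C.O=[C:6](O)[N:1](O)O>>C=[C:3](C)[N:1](O)O.O=[CH:6]O` are four bonds: H3-C6 and C3-N1 form, C3-H3 and N1-C6 break. The class of this step gathers steps that start from two molecules, drawn from a public data set and recomputed alike, in each of which, as here, a carbon-hydrogen bond forms, a carbon-nitrogen bond forms, a carbon-hydrogen bond breaks and a carbon-nitrogen bond breaks. For the class it counts which bonds change and which of them share an atom, nothing else in the molecules; no member has more than 9 non-hydrogen atoms. One reactant is propene, `C=[CH:3]C`. Its reacting carbon C3 is the inner alkene carbon, which carries a methyl group, a double bond to the terminal methylene carbon, and the hydrogen H3. The other reactant, `O=[C:6](O)[N:1](O)O`, is a carbamic acid bearing four oxygen atoms, two on C6 and two on N1. C6 is the carbonyl carbon, with a doubly bonded oxygen, a hydroxyl group and N1 as its three neighbours. N1 carries two hydroxyl groups beside its bond to C6. Neither reactant contains a ring, and neither carries a formal charge. Both reacting carbons are unsaturated as drawn, C3 through its alkene double bond and C6 through its carbonyl double bond. At the saddle point the reacting atoms form a ring of four atoms, in which C3 is linked to C6 through H3 on one side and through N1 on the other. The products are `C=[C:3](C)[N:1](O)O`, where C3 now bears N1 with its two hydroxyl groups in place of H3, and formic acid, `O=[CH:6]O`, where C6 now bears the former H3 in place of N1. On geometries from B3LYP-D3(BJ)/def2-SVP throughout: electronic energies in the gas phase, with barriers from the separated molecules. This step's barrier reads 80.7 kcal/mol at B3LYP/def2-SVP and 74.5 kcal/mol at B3LYP-D3(BJ)/def2-SVP, a move by -6.2 kcal/mol. Among the 60 steps of its class computed alike the median move is -6.4 kcal/mol; between -8.8 kcal/mol and -4.9 kcal/mol lie eight of ten: this step lies inside that span. For a next step computed alike expect the barrier at B3LYP-D3(BJ)/def2-SVP within 2.4 kcal/mol of its barrier at B3LYP/def2-SVP plus the class's median: it held in eight of ten or more of these steps. On this step itself the barrier at B3LYP/def2-SVP lies 6.2 kcal/mol from the one at B3LYP-D3(BJ)/def2-SVP; the median added brings it to 74.3 kcal/mol, 0.2 kcal/mol away: within the allowance. This step belongs to the 60 steps counted.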